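How high is the barrier when the amide group in these molecules turns over? Open the drawings first: `c1(c(-c2ccc(c(c2)C)C)c([c:6]([c:3](c1-c1ccc(c(c1)C)C)[NH:1][C:8]([CH2:4][CH3:5])=[O:7])C)[C@H](OC(C)(C)C)C(O)=O)C`, molecule A, and `O=C(c1oc2c(cccc2)[c:12]1[NH:13][C:14](=[O:15])[CH2:9][S:11]c1c(cccc1)Br)OC`, molecule B. In each the step is a rotation around the bond from carbon to nitrogen in an N-aryl amide. Look at what the drawings share at that bond. In each, the nitrogen carries a hydrogen and a ring carbon, and the carbonyl carbon carries an oxygen and a methylene group.

The differences start one atom out. In molecule A, N1 sits on C3 of a benzene ring, and both ring neighbours of C3 are substituted: C6 holds a methyl group, and the other neighbour holds a dimethylphenyl ring. Further round that ring sit another methyl group, another dimethylphenyl ring and a side chain bearing a carboxylic acid and a tertiary butyl ether. Its methylene C4 ends in the methyl C5, making a propanoyl group. In molecule B, N13 sits on C12 of a furan ring fused to a benzene ring; one neighbour of C12 holds a methyl ester, and the other is a fusion carbon. Its methylene C9 is bonded to the sulfur S11, which leads on to a bromophenyl ring.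

Both geometries and energies were obtained with the neural network potential OrbMol v2. Each story has its stations: before the turn, at the transition state, after the turn. Barriers start from the starting minimum, in gas-phase electronic energy. The computation shows a barrier of 18.0 kcal/mol for molecule A, and it gives a barrier of 12.5 kcal/mol for molecule B. Each barrier comes from one starting conformer only.

Now follow molecule A, watching the ring carbon and the hydrogen on the nitrogen. C3 and H1 of molecule A trade places: C3 is on the side of O7 before the turn, H1 after the turn. A pair of torsions traces that event atom by atom. The dihedral angle O7-C8-N1-H1 of molecule A moves from about 165° through 47° in the transition state to about -15°. At the transition state the torsion angle O7-C8-N1-C3 of molecule A comes to -69°; it is about 15° before the turn and about -165° after the turn. At the transition state C3 and H1 of molecule A straddle the carbonyl plane and lean toward O7. Turn next to the bond being rotated. Before the turn C8-N1 of molecule A is 1.37 Å, at the transition state 1.46 Å, after the turn 1.37 Å. The nitrogen holds its neighbours throughout. At the transition state the sum of the three bond angles at N1 of molecule A comes to about 325°; it is 353° before the turn and 354° after the turn. The carbonyl oxygen stays on C8. C8-O7 of molecule A moves from 1.22 Å through 1.20 Å at the transition state to 1.22 Å. C4-C8 of molecule A turns as well on the way, and the dihedral angle C5-C4-C8-O7 of molecule A moves from about -95° through 1° in the transition state to about 10°. The ring carrying C3 has its own axis. Before the turn the twist about N1-C3 (zero when flat) of molecule A is about 70°, at the transition state about 85°, after the turn about 85°. Counted from the start, the final form of molecule A is 2.2 kcal/mol higher, which leaves 15.8 kcal/mol for the reverse step of molecule A.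

OrbMol v2 aims to copy ωB97M-V/def2-TZVPD.

Molecule B runs through the same stations. C12 and H13 of molecule B trade places: C12 is on the side of O15 before the turn, H13 after the turn. Its torsions read the same way. The dihedral angle O15-C14-N13-H13 of molecule B reads 56° at the saddle, against about 175° before the turn and about 10° after the turn. The dihedral angle O15-C14-N13-C12 of molecule B moves from about -5° through -76° in the transition state to about 175°. At the transition state C12 and H13 of molecule B straddle the carbonyl plane and lean toward O15. The lengths come next. C14-N13 of molecule B reads 1.46 Å at the transition state, against 1.37 Å before the turn and 1.38 Å after the turn. Here the nitrogen holds the hydrogen, C12 and C14. At the saddle point the angle sum at N13 of molecule B comes to about 340°; it is 360° before the turn and 359° after the turn. The methylene side has a sulfur to carry. At the saddle point C14-C9 of molecule B comes to 1.50 Å; it is 1.52 Å before the turn and 1.51 Å after the turn. The group joined through C14-C9 of molecule B turns as well, and the torsion angle N13-C14-C9-S11 of molecule B is about 30° before the turn, 79° at the saddle and about 65° after the turn. The group joined through C12-N13 of molecule B turns as well. Each molecule has a single located transition state here, and others may exist. The end of molecule B lies at 0.6 kcal/mol against the start, which counts as level. These molecules differ in more than the groups beside the axis. Set the results together, then, with the substituted rings and the arms in view. Molecule A has the higher barrier, 5.5 kcal/mol above that of molecule B.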